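`C1CC1[C:4]1=[CH:8][CH:5]=[CH:7][C@H:6]1[SiH3:9]`

The silyl group sits on C6, a ring carbon that also carries one hydrogen. One neighbour of C6 is C4, which carries the cyclopropyl group. The other neighbour is C7, which carries one hydrogen and no group of its own, as do C5 and C8. The ring has five carbons, and as drawn it holds two double bonds, C8-C4 and C7-C5.

The step as drawn is `C1CC1[C:4]1=[CH:8][CH:5]=[CH:7][C@H:6]1[SiH3:9]>>C1CC1[C:4]1=[CH:6][C@H:7]([SiH3:9])[CH:5]=[CH:8]1`.

As drawn, from left to right, this step is a [1,5]-sigmatropic shift of a silyl group around a cyclopentadiene ring.

Which bonds change? Si9-C6 breaks and Si9-C7 forms, so the silyl group passes from C6 to the neighbouring ring carbon. In the ring, C6-C4 rises to a double bond and C5-C8 rises to a double bond. C7-C5 drops to a single bond and C8-C4 drops to a single bond. The cyclopropyl group stays on C4, and C6 now stands between C4 and the carbon that bears silicon. The ring still holds two double bonds, in new places.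

That settles the drawing and leaves the energies open. How high is the saddle point between the two structures? What separates the two sides? And what does each number come to from one level to another?

The saddle point and the minima on both sides were optimised at B3LYP-D3(BJ)/def2-SVP, and every other level in this text is a single point on those geometries.

The level is B3LYP-D3(BJ)/def2-SVP in the gas phase and the energies are given in electronic energy, unless something else is named; a barrier is counted from the reactant at its lowest located minimum. The calculation finds a 14.7 kcal/mol barrier in electronic energy above the reactant at its lowest located minimum at B3LYP-D3(BJ)/def2-SVP in the gas phase. Between the two sides of the step stands a 0.8 kcal/mol reaction energy in electronic energy between the separate, relaxed molecules of the two sides at B3LYP-D3(BJ)/def2-SVP in the gas phase.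

What does M06-2X/6-31G(d) give on the same geometries? Those geometries yield a 12.8 kcal/mol barrier in electronic energy above the reactant at its lowest located minimum at M06-2X/6-31G(d)//B3LYP-D3(BJ)/def2-SVP in the gas phase. Beside it stands a 0.8 kcal/mol reaction energy in electronic energy between the separate, relaxed molecules of the two sides at M06-2X/6-31G(d)//B3LYP-D3(BJ)/def2-SVP in the gas phase. In electronic energy in the gas phase, the change from B3LYP-D3(BJ)/def2-SVP to M06-2X/6-31G(d)//B3LYP-D3(BJ)/def2-SVP lowers the barrier, counted from the reactant at its lowest located minimum, by 2.0 kcal/mol.

The next question concerns the basis set: what comes out at M06-2X/def2-TZVP? On the same geometries the answer is a 12.4 kcal/mol barrier in electronic energy above the reactant at its lowest located minimum at M06-2X/def2-TZVP//B3LYP-D3(BJ)/def2-SVP in the gas phase. Beside it stands a 0.8 kcal/mol reaction energy in electronic energy between the separate, relaxed molecules of the two sides at M06-2X/def2-TZVP//B3LYP-D3(BJ)/def2-SVP in the gas phase. In electronic energy in the gas phase, the change from B3LYP-D3(BJ)/def2-SVP to M06-2X/def2-TZVP//B3LYP-D3(BJ)/def2-SVP lowers the barrier, counted from the reactant at its lowest located minimum, by 2.3 kcal/mol.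

One level remains, ωB97X-D/def2-SVP, and what does it give? On those geometries it comes to a 14.6 kcal/mol barrier in electronic energy above the reactant at its lowest located minimum at ωB97X-D/def2-SVP//B3LYP-D3(BJ)/def2-SVP in the gas phase. Next to it stands a 0.8 kcal/mol reaction energy in electronic energy between the separate, relaxed molecules of the two sides at ωB97X-D/def2-SVP//B3LYP-D3(BJ)/def2-SVP in the gas phase. In electronic energy in the gas phase, the change from B3LYP-D3(BJ)/def2-SVP to ωB97X-D/def2-SVP//B3LYP-D3(BJ)/def2-SVP moves the barrier, counted from the reactant at its lowest located minimum, by 0.2 kcal/mol, which counts as about the same.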